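`Fc1ccccc1[C:5]#[N+:6][O-:2].FC(F)(F)[C:8]#[CH:3]>>Fc1ccccc1-[c:5]1[n:6][o:2][c:8](C(F)(F)F)[cH:3]1`

`Fc1ccccc1[C:5]#[N+:6][O-:2].COC[C:8]#[CH:3]>>COC[c:8]1[o:2][n:6][c:5](-c2ccccc2F)[cH:3]1`

As drawn, from left to right, either reaction is a 1,3-dipolar cycloaddition of a nitrile oxide to an alkyne.

In both reactions the nitrile oxide is one and the same molecule, and the reacting atoms carry the same labels. A phenyl ring bears C5 on one carbon and a fluorine on the adjacent carbon. C5 is triple-bonded to N6, which has a positive formal charge, and N6 is singly bonded to O2, which has a negative formal charge. The partner in each reaction is a terminal alkyne: a triple bond joins C3, which bears the hydrogen, to C8, which bears a substituent. Two bonds form in each reaction, C5-C3 and O2-C8. No bond of the drawing breaks. C5-N6 and C3-C8, triple in the reactants, each drop to a double bond in the product as drawn with alternating bonds. One group differs, and it sits on C8, an atom that gains a bond in the reaction. In the trifluoromethyl member that group is three fluorines on one carbon, which is bonded to C8. In the methoxymethyl member it is a methylene carbon bonded to C8 and to an ether oxygen, and that oxygen carries a methyl group. Each product is an isoxazole, a five-membered ring running O2, N6, C5, C3, C8, with the fluorinated phenyl group on C5 and the hydrogen still on C3.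

A gap is called only where it is larger than 1.0 kcal/mol; all barriers here are electronic energies from one level, B3LYP-D3(BJ)/def2-SVP; one set of geometries, from the gas phase, serves both media; the two barriers have one kind of zero: the separated molecules.

In the gas phase the calculation gives 8.3 kcal/mol for the trifluoromethyl member and 9.1 kcal/mol for the methoxymethyl member: the two lie 0.8 kcal/mol apart, too close to call.

In a conductor-like polarizable continuum model of acetonitrile, the trifluoromethyl member has a barrier of 9.7 kcal/mol and the methoxymethyl member one of 10.9 kcal/mol: the two lie 1.2 kcal/mol apart, and the trifluoromethyl member has the lower barrier.

With the change of medium the trifluoromethyl member's barrier moves by +1.4 kcal/mol and the methoxymethyl member's by +1.8 kcal/mol; the gap between the two, counted as the methoxymethyl member's barrier less the trifluoromethyl member's, changes from +0.8 kcal/mol to +1.2 kcal/mol, by 0.4 kcal/mol.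

Over 101 counted pairs, made of 82 reactions of this class, barriers move by 2.0 kcal/mol in the median, gaps by 0.3 kcal/mol, each taken without its sign; in eight of ten pairs the gap moves by 0.9 kcal/mol at most; of the 51 pairs whose gap is called in the gas phase, the order is kept in the conductor-like model of acetonitrile by 43, turned round by none and too close to call for 8; this pair is among those counted.

For a further pair of this class, the gap in the gas phase carries over to the conductor-like model of acetonitrile as it is, within 0.9 kcal/mol in eight cases of ten; the barriers themselves move at least twice as far: 2.0 kcal/mol in the median against 0.3 kcal/mol; what is counted is how the change of medium carries through a pair, not the error of the continuum model.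

Worked on this pair: a move of 0.4 kcal/mol, within the 0.9 kcal/mol that eight of ten keep; too close to call in the gas phase, the pair's order is called in the conductor-like model of acetonitrile: the trifluoromethyl member has the lower barrier.

How often such an estimate holds was counted on some computed cases of the class; for further cases it may hold less often.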